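Student: In `C#[C:3][CH:8]([OH:2])[NH:6][C:1](C)=[O:4]>>C#[C:3][C:1](C)([OH:4])[NH:6][CH:8]=[O:2]`, which atom is most negative at the transition state of the three places along the path: the alkyne carbon that changes its neighbour, or one of the two oxygen atoms?

Tutor: As drawn, the reactant is an acetamide whose nitrogen bears a carbon with a hydroxyl group and an ethynyl group. The ethynyl group and the hydroxyl hydrogen both cross to the acetyl end, which leaves a formamide: C1-C3 and O4-H2 form, C8-C3 and O2-H2 break.

In e, and in the order reactant end of the path, transition state, product end, the named atoms bear these IAO charges, at B3LYP-D3(BJ)/def2-SVP: C3 -0.06, -0.42, -0.06; C8 0.19, 0.33, 0.31; O2 -0.52, -0.43, -0.46; H2 0.35, 0.36, 0.35; O4 -0.49, -0.38, -0.53; C1 0.44, 0.50, 0.33; N6 -0.34, -0.36, -0.33.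

C3 is the inner carbon of the ethynyl group, and O4 is the acetyl oxygen that receives the hydrogen; at the transition state C3 is more negative than at the reactant end of the path, by 0.36 e, and than at the product end, by 0.36 e; at the transition state O4 is more positive than at the reactant end of the path, by 0.11 e, and than at the product end, by 0.15 e.

C8 is the carbon between the nitrogen and the hydroxyl oxygen, the one the ethynyl group leaves, and among the named atoms C8 has become more positive by 0.14 e on the way to the transition state, more than any other.

Bond by bond, the Wiberg order (IAO basis, at B3LYP-D3(BJ)/def2-SVP) at the reactant end of the path, the transition state, the product end: C1-C3 0.00, 0.19, 0.99; O4-H2 0.06, 0.65, 0.79; C8-C3 1.00, 0.30, 0.00; O2-H2 0.79, 0.19, 0.06; C8-O2 1.01, 1.64, 1.71; C8-N6 0.94, 0.94, 1.26; C1-O4 1.67, 1.35, 0.99; N6-C1 1.22, 1.18, 0.92.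

O2-H2 is the hydroxyl bond of the reactant, and C1-C3 joins the ethynyl group to the former carbonyl carbon; the calculation finds that at the transition state O2-H2, which breaks, has gone through 83% of its change in bond order, the most among the bonds that form or break, and C1-C3, which forms, through 18%, the least.

The transition state has a single imaginary frequency of 509i cm-1; of the stretching of the four forming and breaking bonds in that mode C1-C3 makes up the largest share, 43%.

The Wiberg orders of an atom's own changing bonds, summed at the reactant end of the path, then at the transition state, then at the product end: C3 (C1-C3 and C8-C3): 1.00, 0.49, 0.99, with its lowest value at the transition state; O4 (O4-H2 and C1-O4): 1.73, 2.00, 1.78, with its highest value at the transition state; C8 (C8-C3, C8-O2 and C8-N6): 2.95, 2.88, 2.97, with less than 0.10 between the three.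

Where a labelled atom with two or more changing bonds is more negative at the transition state than at either end of the path, the sum of these bonds' orders is lowest at the transition state, by 0.10 or more against both ends, in 95 of every 100 such atoms in the steps computed for this set as this one was, neither lowest nor highest by that much in 5, and highest in 0; C3 belongs to the 95 with the lowest sum at the transition state.

For this transfer of the ethynyl group and of H2 in the same step, the computed path shows a 67.4 kcal/mol barrier in electronic energy above the minimum at the reactant end of the path at ωB97M-V/def2-TZVP//B3LYP-D3(BJ)/def2-SVP in the gas phase.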